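In `CC(C)O[C:7](=[CH2:2])[CH2:9][S@@:4](C)=[O:3]>>CC(C)O[C:7]([CH2:2][O:3][S:4]C)=[CH2:9]`, the bond to be made is C2-O3 and the bond to be broken is C9-S4. The step drawn here, read from left to right, is a [2,3]-sigmatropic rearrangement of an allylic sulfoxide or selenoxide (the Mislow-Evans type).

What is each molecule? The reactant `[CH2:2]=[C:7]([CH2:9][S@@:4](C)=[O:3])OC(C)C` is a sulfoxide: S4 carries a methyl group, the oxygen O3 and the methylene carbon C9, and its configuration is drawn as defined. C9 is joined to C7, which also carries the isopropoxy oxygen and a double bond to the methylene end C2. The product `[CH2:9]=[C:7]([CH2:2][O:3][S:4]C)OC(C)C` is a sulfenate ester: C2 carries O3, O3 is joined to S4, and S4 has the methyl group as its other partner, with no configuration drawn.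

Which other bonds change as drawn? C2-C7 drops to a single bond, C7-C9 rises to a double bond, and S4-O3 drops to a single bond. C9 is the methylene end in the product.

What do the reacting atoms form at the saddle point? There C2, O3, S4, C9 and C7 form a ring of five atoms.

Every barrier here is an electronic energy at B3LYP-D3(BJ)/def2-SVP; every barrier is taken from the reactant at its lowest located minimum; nothing was optimised in a solvent model: the gas-phase geometries are kept, and the energy in such a model is computed on them as they are.

For this step the calculation gives a barrier of 17.4 kcal/mol in the gas phase and of 20.4 kcal/mol in a conductor-like polarizable continuum model of acetonitrile; that makes a shift of +3.0 kcal/mol.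

Among the steps counted for the class, 157 in all, the median shift of the barrier is +2.8 kcal/mol; eight of ten lie between +1.9 kcal/mol and +3.4 kcal/mol; this step, itself counted, lies within that span.

For a further step that belongs to this class, to get the barrier in the conductor-like model of acetonitrile, add 2.8 kcal/mol to the one in the gas phase, plus or minus 0.9 kcal/mol, the farthest that the span runs from its median; no error of a continuum model is in that margin, only the spread of the shift.

Carried out on this step, the rule gives 17.4 kcal/mol plus 2.8 kcal/mol, that is 20.2 kcal/mol; computed in the conductor-like model of acetonitrile, the barrier is 20.4 kcal/mol, so that 0.2 kcal/mol lies between the two, inside the margin; without the 2.8 kcal/mol of the rule the gap is 3.0 kcal/mol. B3LYP-D3(BJ)/def2-SVP puts this step's gas-phase barrier too low: on the same geometries ωB97M-V/def2-TZVP gives 33.0 kcal/mol.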